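`Fc1ccccc1-c1cc[n:2][c:8]([N:3]=[N+:6]=[N-:7])c1`

The bond I have to make is N2-N7 in `Fc1ccccc1-c1cc[n:2][c:8]([N:3]=[N+:6]=[N-:7])c1>>Fc1ccccc1-c1cc[n:2]2[n:7][n:6][n:3][c:8]2c1`, and I find no bond that has to break. C8-N3 gains double-bond character. As drawn, from left to right, this step is an azide-tetrazole ring closure.

I read the atoms one by one. N2 is the pyridine nitrogen. C8 is its neighbour and carries the azide through N3. N6 is the central azide nitrogen, and N7 is the terminal one. So N7 bonds to N2, and a five-membered ring closes, made of N2, N7, N6, N3 and C8. The fluorophenyl group stays on the pyridine ring, and none of its bonds is on my list.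

Now I fix the structures. The saddle point and the minima on both sides were optimised at B3LYP-D3(BJ)/def2-SVP. Every other level I take up is a single point on those structures. Two questions stay open. How high is the barrier at each level? And what sign does the reaction energy carry at each?

I start from the level of the structures. What follows is electronic energy at B3LYP-D3(BJ)/def2-SVP in the gas phase wherever nothing else is named, with each barrier counted from the reactant at its lowest located minimum. The calculation arrives at a 20.5 kcal/mol barrier in electronic energy above the reactant at its lowest located minimum at B3LYP-D3(BJ)/def2-SVP in the gas phase. Between the open azide and the closed ring stands a 1.1 kcal/mol reaction energy in electronic energy between the separate, relaxed molecules of the two sides at B3LYP-D3(BJ)/def2-SVP in the gas phase.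

I take one functional at a time, and within each, one basis set after the other. The opening single point carries a 21.1 kcal/mol barrier in electronic energy above the reactant at its lowest located minimum at B3LYP/def2-SVP//B3LYP-D3(BJ)/def2-SVP in the gas phase. Its companion for the two sides is a 1.8 kcal/mol reaction energy in electronic energy between the separate, relaxed molecules of the two sides at B3LYP/def2-SVP//B3LYP-D3(BJ)/def2-SVP in the gas phase. Going from B3LYP-D3(BJ)/def2-SVP to B3LYP/def2-SVP//B3LYP-D3(BJ)/def2-SVP, in electronic energy in the gas phase, moves the barrier, counted from the reactant at its lowest located minimum, by 0.7 kcal/mol, which counts as about the same.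

Next in line is an 18.4 kcal/mol barrier in electronic energy above the reactant at its lowest located minimum at B3LYP/6-31G(d)//B3LYP-D3(BJ)/def2-SVP in the gas phase. With it comes a -1.5 kcal/mol reaction energy in electronic energy between the separate, relaxed molecules of the two sides at B3LYP/6-31G(d)//B3LYP-D3(BJ)/def2-SVP in the gas phase. Going from B3LYP-D3(BJ)/def2-SVP to B3LYP/6-31G(d)//B3LYP-D3(BJ)/def2-SVP, in electronic energy in the gas phase, lowers the barrier, counted from the reactant at its lowest located minimum, by 2.1 kcal/mol.

I change functional now. The calculation yields a 21.8 kcal/mol barrier in electronic energy above the reactant at its lowest located minimum at ωB97X-D/def2-SVP//B3LYP-D3(BJ)/def2-SVP in the gas phase. The two sides stand at a -3.0 kcal/mol reaction energy in electronic energy between the separate, relaxed molecules of the two sides at ωB97X-D/def2-SVP//B3LYP-D3(BJ)/def2-SVP in the gas phase. Going from B3LYP-D3(BJ)/def2-SVP to ωB97X-D/def2-SVP//B3LYP-D3(BJ)/def2-SVP, in electronic energy in the gas phase, raises the barrier, counted from the reactant at its lowest located minimum, by 1.3 kcal/mol.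

I stay with that functional and change the basis set. This single point carries a 21.7 kcal/mol barrier in electronic energy above the reactant at its lowest located minimum at ωB97X-D/def2-TZVP//B3LYP-D3(BJ)/def2-SVP in the gas phase. Beside it I write a -3.2 kcal/mol reaction energy in electronic energy between the separate, relaxed molecules of the two sides at ωB97X-D/def2-TZVP//B3LYP-D3(BJ)/def2-SVP in the gas phase. Going from B3LYP-D3(BJ)/def2-SVP to ωB97X-D/def2-TZVP//B3LYP-D3(BJ)/def2-SVP, in electronic energy in the gas phase, raises the barrier, counted from the reactant at its lowest located minimum, by 1.3 kcal/mol.

One level remains on my list. Its barrier is a 23.4 kcal/mol barrier in electronic energy above the reactant at its lowest located minimum at M06-2X/def2-TZVP//B3LYP-D3(BJ)/def2-SVP in the gas phase. For the two sides I note a -2.3 kcal/mol reaction energy in electronic energy between the separate, relaxed molecules of the two sides at M06-2X/def2-TZVP//B3LYP-D3(BJ)/def2-SVP in the gas phase. Going from B3LYP-D3(BJ)/def2-SVP to M06-2X/def2-TZVP//B3LYP-D3(BJ)/def2-SVP, in electronic energy in the gas phase, raises the barrier, counted from the reactant at its lowest located minimum, by 3.0 kcal/mol.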